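The groups next to the metal come first, and the whole step reads as follows: `c1ccc2[nH]c(Nc3ccc([C:5](C4CC4)=[O:6])cc3)nc2c1.[IrH+:4]<-1<-2<-3<-4<-5([N:1](CC[NH2:3]5)S(=O)(=O)c5ccc(cc5)C)<-[c]5([c]4([c]3(C)[c-]2(C)[c]51C)C)C>>c1ccc2[nH]c(Nc3ccc([C@H:5](C4CC4)[OH:6])cc3)nc2c1.[Ir+:4]<-1<-2<-3<-45(<-[c]6([c-]1(C)[c]2(C)[c]4(C)[c]36C)C)[NH:3]CC[N:1]5S(=O)(=O)c1ccc(cc1)C`. In the starting complex Ir4 bears pentamethylcyclopentadienyl and a tosylated ethylenediamine. Every carbon of the ring ligand holds a methyl group, and the whole ring sits on Ir4 through its carbons. The diamine holds the metal through N1 and N3, which are joined by an ethane bridge, and together they form a chelate ring with Ir4. On N1 sits the sulfonyl group with its tolyl ring, N3 carries H3, and Ir4 also carries the hydride H4. The source of both geometries and energies is OrbMol v2 (a neural network potential). The partner is a ketone in which C5 holds O6, a cyclopropyl ring and a benzene ring. That benzene ring carries an amino link to a benzimidazole, whose own ring nitrogen bears a hydrogen. As drawn, the step is a transfer of two hydrogens, one from iridium and one from nitrogen, to a carbonyl group. Which atoms change partners? By the drawing, C5-H4 and O6-H3 form while Ir4-H4 and N3-H3 break. The cyclopropyl ring, the benzimidazole and the tolyl ring stay as drawn, and the drawn product is a secondary alcohol with a defined configuration at C5.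

What total charge does the system carry? The whole is neutral, as the charges drawn on the metal and on its ring cancel. Do the partners stand apart at either end? At the start and at the end the two drawn molecules make up a single complex. Which way round does the ketone meet the complex? The aromatic ring on C5 faces the ring ligand of Ir4, and the opposite arrangement was not computed.

How far has the transfer gone at the top? The hydride still bridges metal and carbon at the transition state, nearer to carbon, while the proton is on the move. At the outset Ir4-H4 is 1.60 Å, at the top 1.97 Å. C5-H4 is 1.26 Å at the top and 1.10 Å at the finish. N3-H3 runs from 1.02 Å at the outset to 1.12 Å at the top. No length is given for O6-H3 at the saddle, where the method is less certain. The angle Ir4-H4-C5 is 149° at the top, and at the top the angle N3-H3-O6 comes to 164°. For the carbonyl unit, O6-C5 measures 1.32 Å at the top, against 1.22 Å at the outset and 1.42 Å at the finish. O6-H3 is 0.98 Å at the finish. The chelate ring answers as well. Ir4-N3 goes from 2.15 Å through 2.10 Å at the top to 1.98 Å. Ir4-N1 is 2.08 Å at the top, against 2.14 Å at the outset and 2.01 Å at the finish.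

OrbMol v2 imitates ωB97M-V/def2-TZVPD, and a small network taught at that level on similar steps corrected the electronic energies. The energies of the step come next. Numbers mean gas-phase electronic energy, measured from the first minimum. The path from ketone to alcohol crosses a 23.1 kcal/mol barrier. Only one starting conformer and arrangement of the partners was followed. The same saddle point presents a barrier that comes to 24.8 kcal/mol for the way back. The step ends 1.7 kcal/mol below its start. Zero-point energy is not part of the electronic energies, and a hydrogen moves in this step.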